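Which groups sit on or next to the reacting atoms? The drawing of the step answers that: `CC[C:8](C)=[N+:6]=[N-:3].COC[C:5]#[CH:9]>>CC[C@@:8]1(C)[N:6]=[N:3][C:5](COC)=[CH:9]1`.

As drawn, from left to right, this step is a 1,3-dipolar cycloaddition of a diazo compound to an alkyne.

What does each molecule on the left bring? In the diazo compound, C8 carries a methyl group and an ethyl group and has no hydrogen. N6 bears the formal positive charge, and N3, at the end of the chain, bears the formal negative charge. The alkyne is a terminal one: C9 carries a hydrogen, and C5 carries a methoxymethyl group.

What stands on the right? A single molecule with a ring of five atoms, running C8, N6, N3, C5, C9 and back to C8.

Which bonds are new? Two bonds form, C8-C9 and N3-C5. Each joins one end of the diazo chain to one end of the alkyne.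

Which bonds are gone? No bond breaks outright. C8-N6 drops to a single bond, and C9-C5 drops to a double bond.

What else differs at the reacting atoms? The product is drawn free of formal charges. C8 now bears four different substituents and is a stereocentre, drawn with one configuration.

A single level serves throughout, B3LYP-D3(BJ)/def2-SVP in the gas phase, for geometries and harmonic frequencies too; for both reaction energies the reactant side's energy is taken off the product side's: a difference between the separate, relaxed molecules of the two sides; throughout this class two molecules become one; free energies are for ideal gases at 298.15 K, each species at 1 atm. This step's reaction energy is -58.5 kcal/mol in electronic energy and -40.1 kcal/mol in free energy: a correction of +18.4 kcal/mol. By itself the entropy term is +15.3 kcal/mol: of two molecules' translation and rotation only one molecule's is left in the product; the rest of the correction, +3.1 kcal/mol, is zero-point energy and thermal enthalpy. Taking every class together, over 22,021 computed steps in which two molecules become one, none larger than 28 non-hydrogen atoms, +18.1 kcal/mol is the median correction, and from +16.1 kcal/mol to +19.7 kcal/mol lie four in five; a step of an unknown class can go by this: add 18.1 kcal/mol to its electronic reaction energy, give or take 2.0 kcal/mol. The margin is too narrow for some kinds of joining, though, whose correction is only about 15 kcal/mol. Narrowed to this class (479 counted steps) the median correction is +17.6 kcal/mol and four in five fall between +15.8 kcal/mol and +19.3 kcal/mol; the step told here stands inside that range. The finer rule puts the reaction energy in free energy of a further step of the class at its electronic reaction energy plus 17.6 kcal/mol, margin 1.8 kcal/mol (how far that range reaches from its median); what the margin covers is the correction's spread, not the error of a reaction energy. For this step the count of molecules alone leads to -40.4 kcal/mol, the calculation to -40.1 kcal/mol: a gap of 0.3 kcal/mol, inside the count's margin of 2.0 kcal/mol. With the class's median instead, -58.5 kcal/mol plus 17.6 kcal/mol makes -40.9 kcal/mol, 0.8 kcal/mol away from the computed -40.1 kcal/mol, inside the class's margin of 1.8 kcal/mol; here the coarser rule comes nearer.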